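`Clc1cccc(-c2ccc[c:1]([N:7]=[N+:8]=[N-:4])[n:3]2)c1>>Clc1cccc(-c2ccc[c:1]3[n:7][n:8][n:4][n:3]23)c1`

`c1cc(-c2ccoc2)[n:3][c:1]([N:7]=[N+:8]=[N-:4])c1>>c1cc(-c2ccoc2)[n:3]2[n:4][n:8][n:7][c:1]2c1`

As drawn, from left to right, either reaction is an azide-tetrazole ring closure.

The single change between the two structures is one aryl group: the 3-chlorophenyl member bears a phenyl ring with a chlorine atom at its meta position, and the 3-furyl member bears a furan ring joined through the carbon beta to its oxygen. The rest of the drawing is common to both. Each reactant is a pyridine ring with two substituents, one on either side of the ring nitrogen N3. On one side, C1 carries an azide group, a chain that runs from N7 through N8 to the terminal N4. On the other side, an unlabelled ring carbon carries the aryl group. In both members the reaction as drawn forms one bond, N3-N4, between the ring nitrogen and the end of the azide chain, and no bond is drawn as breaking. The changed group stands on no reacting atom: its point of attachment is the carbon next to N3, an atom that gains a bond, and the chlorine of the 3-chlorophenyl member and the oxygen of the 3-furyl member belong to the aryl ring beyond that carbon. Each product is a fused bicycle, in which a five-membered tetrazole ring of one carbon and four nitrogen atoms shares an edge with the six-membered pyridine ring. The aryl group remains on its carbon, now beside a nitrogen of the ring fusion.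

The barriers are told at B3LYP-D3(BJ)/def2-SVP, in the gas phase, all of them; the geometries come from B3LYP-D3(BJ)/def2-SVP for both kinds of energy, the harmonic frequencies from the same level; gaps of 1.0 kcal/mol or less are left uncalled; a barrier means, for both members, the height above the reactant at its lowest located minimum; for the free energies every molecule counts as an ideal gas at 1 atm and 298.15 K. The 3-chlorophenyl member's barrier stands at 20.9 kcal/mol and the 3-furyl member's at 19.6 kcal/mol in electronic energy: the two lie 1.3 kcal/mol apart, and the 3-furyl member has the lower barrier. In free energy, the 3-chlorophenyl member has a barrier of 21.7 kcal/mol and the 3-furyl member one of 20.1 kcal/mol, a gap of 1.6 kcal/mol with the 3-furyl member as the lower. The change from electronic energy to free energy moves the 3-chlorophenyl member's barrier by +0.8 kcal/mol and the 3-furyl member's by +0.5 kcal/mol; the 3-furyl member's barrier less the 3-chlorophenyl member's makes a gap of -1.3 kcal/mol before the change and of -1.6 kcal/mol after, a move of 0.3 kcal/mol. With 424 pairs of 368 reactions of this class counted, by size, the median move is 0.3 kcal/mol for a barrier and 0.1 kcal/mol for a gap, and eight gaps of ten move by 0.3 kcal/mol or less; where the gap is called in electronic energy, in 82 pairs, the order holds in free energy in 79, turns in none and is too close to call in 3; this pair is one of those counted. For a further pair of this class, the gap in electronic energy carries over to free energy as it is, within 0.3 kcal/mol in eight cases of ten; a barrier by itself moves by 0.3 kcal/mol in the median, at least twice as far as a gap (0.1 kcal/mol); the 0.3 kcal/mol comes from the spread of the gaps' moves and holds nothing of the error of the harmonic treatment. For this pair the gap's move is 0.3 kcal/mol: within the 0.3 kcal/mol of eight in ten; the 3-furyl member has the lower barrier in electronic energy and in free energy alike: the order holds.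

How often such an estimate holds was counted on some computed cases of the class; for further cases it may hold less often.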